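`C[C:6]#[N+:1][CH-:5][C:8](C)=[C:3](C)[CH3:4]>>C/[CH:6]=[N:1]/[CH:5]=[C:8](/C)[C:3](C)=[CH2:4]`

`C[C:3]([CH3:4])=[C:8](C)[CH-:5][N+:1]#[C:6]C#N>>C[C:3](=[CH2:4])/[C:8](C)=[CH:5]\[N:1]=[CH:6]\C#N`

As drawn, from left to right, either reaction is a [1,6] shift of hydrogen from a methyl group, cis to the dipole on the far carbon of the vinyl group, to the nitrile carbon of a C-vinyl nitrile ylide, giving a 2-azatriene.

The two structures differ in one group, the group on C6: a methyl group in the methyl member, a cyano group in the cyano member. This group sits directly on an atom that gains a bond in the reaction. In each reactant, C6 is triple-bonded to N1, which carries the formal positive charge. N1 is joined to C5, a carbon with one hydrogen and the formal negative charge. C5 is bonded to C8, and C8 is double-bonded to C3. C8 carries one methyl group and C3 carries two; the carbon of the reacting one is C4, and H4 is one of its hydrogens. In both members one bond forms, H4-C6, and one breaks, H4-C4. C4-C3 rises to a double bond, C8-C5 rises to a double bond, and C3-C8 drops to a single bond. Between C6 and N1, the triple bond of the reactant is drawn as a double bond in the product. Each product has a methylene end at C4, and its C6 bears the former H4 along with the methyl or cyano group.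

Electronic energy and the level B3LYP-D3(BJ)/def2-SVP apply to every barrier here; no lower barrier is named where the two lie within 1.0 kcal/mol; the zero of both barriers is the reactant at its lowest located minimum; the energies in both media rest on the geometries optimised in the gas phase.

In the gas phase, the methyl member has a barrier of 12.5 kcal/mol and the cyano member one of 13.9 kcal/mol; the gap is 1.4 kcal/mol, and the lower barrier is the methyl member's.

The methyl member's barrier stands at 13.7 kcal/mol and the cyano member's at 15.4 kcal/mol in a conductor-like polarizable continuum model of acetonitrile: the two lie 1.7 kcal/mol apart, and the methyl member has the lower barrier.

Between the gas phase and the conductor-like model of acetonitrile the two barriers move by +1.2 kcal/mol (the methyl member) and +1.5 kcal/mol (the cyano member); the cyano member's barrier less the methyl member's makes a gap of +1.4 kcal/mol before the change and of +1.7 kcal/mol after, a move of 0.3 kcal/mol.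

Over 123 counted pairs, made of 113 reactions of this class, the median size of a barrier's move is 1.1 kcal/mol, that of a gap's move 0.2 kcal/mol; 0.6 kcal/mol or less is the move of eight gaps in ten; of the 40 pairs whose gap is called in the gas phase, the order in the conductor-like model of acetonitrile is the same in 33, the reverse in none and too close to call in 7; this pair is one of those counted.

For a further pair of this class, carry the gap over from the gas phase to the conductor-like model of acetonitrile unchanged and allow 0.6 kcal/mol, which covers eight cases of ten; against a gap's 0.2 kcal/mol, a barrier's own median move is 1.1 kcal/mol: twice as much or more; these numbers leave aside how near the continuum model comes to the truth.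

With 0.3 kcal/mol, the move of this pair's gap lies within the allowance of 0.6 kcal/mol; the pair's order holds: the methyl member has the lower barrier in the gas phase and in the conductor-like model of acetonitrile.

How often such an estimate holds was counted on some computed cases of the class; for further cases it may hold less often.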